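A: One bond to make and one to break, read off `C[C:9](=O)[O:6]/[CH:2]=[CH:7]\[CH:4]=[N:8]\c1ccccc1Cl>>C[C:9](=O)[N:8](c1ccccc1Cl)/[CH:4]=[CH:7]\[CH:2]=[O:6]`: N8-C9 forms and O6-C9 breaks. As drawn, from left to right, this step is a 1,5-shift of an acyl group from oxygen to nitrogen.

B: What else changes in the drawing?

A: The acetyl carbon C9 moves from O6 to N8, across the chain O6, C2, C7, C4, N8. That chain rewrites itself. C2-O6 rises to a double bond, C7-C2 drops to a single bond, C4-C7 rises to a double bond and N8-C4 drops to a single bond. The acetyl group ends on N8, beside the chlorophenyl ring, and O6 stays on C2.

B: How high is the saddle point between the two ends, and which number do we call the barrier? Does that number move with the kind of energy? Does it move with the level of theory?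

A: For this step, energies are given in electronic energy at ωB97M-V/def2-TZVP//B3LYP-D3(BJ)/def2-SVP in the gas phase, unless something else is named, and a barrier is counted from the reactant at its lowest located minimum. The calculation finds a 14.7 kcal/mol barrier in electronic energy above the reactant at its lowest located minimum at ωB97M-V/def2-TZVP//B3LYP-D3(BJ)/def2-SVP in the gas phase.

B: Start from that bare electronic energy. Where does zero-point energy place the step?

A: With it, the step has a 14.4 kcal/mol barrier in electronic energy with zero-point energy above the reactant at its lowest located minimum at ωB97M-V/def2-TZVP//B3LYP-D3(BJ)/def2-SVP in the gas phase. As a shift, going from electronic energy to electronic energy with zero-point energy at B3LYP-D3(BJ)/def2-SVP in the gas phase moves the barrier, counted from the reactant at its lowest located minimum, by 0.3 kcal/mol, which counts as about the same.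

B: And enthalpy? What is that term, exactly?

A: The enthalpy of activation is the heat content of the saddle point minus that of the reactant at constant pressure. For this step the calculation arrives at a 13.7 kcal/mol barrier in enthalpy above the reactant at its lowest located minimum at ωB97M-V/def2-TZVP//B3LYP-D3(BJ)/def2-SVP in the gas phase. Counted as a shift, going from electronic energy to enthalpy at B3LYP-D3(BJ)/def2-SVP in the gas phase moves the barrier, counted from the reactant at its lowest located minimum, by 1.0 kcal/mol, which counts as about the same.

B: Free energy next?

A: In the harmonic treatment, the step has a 16.5 kcal/mol barrier in free energy (harmonic, 1 atm) above the reactant at its lowest located minimum at ωB97M-V/def2-TZVP//B3LYP-D3(BJ)/def2-SVP in the gas phase. Here going from electronic energy to free energy (harmonic, 1 atm) at B3LYP-D3(BJ)/def2-SVP in the gas phase raises the barrier, counted from the reactant at its lowest located minimum, by 1.8 kcal/mol.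

B: And the low modes?

A: Treating them separately, the calculation has a 15.8 kcal/mol barrier in free energy (low modes after Grimme, 1 atm) above the reactant at its lowest located minimum at ωB97M-V/def2-TZVP//B3LYP-D3(BJ)/def2-SVP in the gas phase. In this case going from electronic energy to free energy (low modes after Grimme, 1 atm) at B3LYP-D3(BJ)/def2-SVP in the gas phase raises the barrier, counted from the reactant at its lowest located minimum, by 1.1 kcal/mol.

B: What about the standard state?

A: With the other standard state, the harmonic treatment comes to a 16.5 kcal/mol barrier in free energy (harmonic, 1 M) above the reactant at its lowest located minimum at ωB97M-V/def2-TZVP//B3LYP-D3(BJ)/def2-SVP in the gas phase. The treatment of the low modes comes to a 15.8 kcal/mol barrier in free energy (low modes after Grimme, 1 M) above the reactant at its lowest located minimum at ωB97M-V/def2-TZVP//B3LYP-D3(BJ)/def2-SVP in the gas phase.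

B: Now the same geometries at other levels. What does each give?

A: Keeping the structures of the saddle point and of the minima on both sides as B3LYP-D3(BJ)/def2-SVP gave them, the barrier in electronic energy above the reactant at its lowest located minimum in the gas phase is 11.9 kcal/mol at B3LYP-D3(BJ)/def2-SVP, 13.1 kcal/mol at B3LYP-D3(BJ)/6-31G(d), 15.1 kcal/mol at M06-2X/6-311+G(d,p), 11.1 kcal/mol at PBE0-D3(BJ)/def2-SVP and 14.7 kcal/mol at ωB97M-V/def2-TZVP.

B: And each as a shift against the level of the geometry?

A: First, in electronic energy in the gas phase, the change from B3LYP-D3(BJ)/def2-SVP to B3LYP-D3(BJ)/6-31G(d)//B3LYP-D3(BJ)/def2-SVP raises the barrier, counted from the reactant at its lowest located minimum, by 1.2 kcal/mol. Next, in electronic energy in the gas phase, the change from B3LYP-D3(BJ)/def2-SVP to M06-2X/6-311+G(d,p)//B3LYP-D3(BJ)/def2-SVP raises the barrier, counted from the reactant at its lowest located minimum, by 3.2 kcal/mol. Then, in electronic energy in the gas phase, the change from B3LYP-D3(BJ)/def2-SVP to PBE0-D3(BJ)/def2-SVP//B3LYP-D3(BJ)/def2-SVP moves the barrier, counted from the reactant at its lowest located minimum, by 0.8 kcal/mol, which counts as about the same.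

B: Where does the step lead?

A: The step has a reaction energy in electronic energy between the minima at the two ends of the path at B3LYP-D3(BJ)/def2-SVP in the gas phase that comes to -3.3 kcal/mol. The same path has a reaction energy in electronic energy between the minima at the two ends of the path at ωB97M-V/def2-TZVP//B3LYP-D3(BJ)/def2-SVP in the gas phase that comes to -2.7 kcal/mol.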